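How high is the barrier of this step, when one and the same saddle point can be quoted as several numbers?

Let us start with the step as drawn: `CC(C)/[CH:2]=[S+:1]/[O-:5].Fc1ccccc1[C:6]#[CH:4]>>CC(C)[C@H:2]1[S:1][O:5][CH:4]=[C:6]1c1ccccc1F`. C2 carries an isopropyl group and one hydrogen, and it is doubly bonded to S1, which bears O5. C6 carries the ortho-fluorophenyl group, and C4 is the alkyne end with only a hydrogen on it. C2-C6 forms and O5-C4 forms, C2-S1 drops to a single bond, and C4-C6 drops from a triple to a double bond. The product is a five-membered ring of sulfur, oxygen and three carbons.

The step drawn here, read from left to right, is a 1,3-dipolar cycloaddition of a sulfine (a thiocarbonyl oxide) to an alkyne.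

The forecaster reasoned that this placement would pair the two substituted ends and send the small oxygen to the terminal carbon. It expected a sulfine to have limited reactivity and the aryl alkyne to be poorly polarized. The forecaster thought these effects would push the barrier up. On the energy of reaction, the forecaster argued that two sigma bonds replacing two pi bonds should release a great deal of energy from a high-energy alkyne. It expected the weak sulfur-oxygen single bond and the neighbouring isopropyl and aryl pair to take part of that back. The forecaster concluded that the release would be clear but not enormous.

Throughout, energies are given in electronic energy at ωB97M-V/def2-TZVP//B3LYP-D3(BJ)/def2-SVP in the gas phase, unless something else is named, and a barrier is counted from the separated molecules. For the bare saddle point, the calculation arrives at a barrier of 20.7 kcal/mol in electronic energy above the separated molecules at ωB97M-V/def2-TZVP//B3LYP-D3(BJ)/def2-SVP in the gas phase. On the height of this climb, the blind forecast of 21.0 kcal/mol for the barrier in electronic energy above the separated molecules at ωB97M-V/def2-TZVP//B3LYP-D3(BJ)/def2-SVP in the gas phase lies 0.3 kcal/mol over the calculated value and counts as a hit.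

Now we change the kind of energy, one term at a time. Adding zero-point energy leads to a barrier of 21.6 kcal/mol in electronic energy with zero-point energy above the separated molecules at ωB97M-V/def2-TZVP//B3LYP-D3(BJ)/def2-SVP in the gas phase. The enthalpy of activation is the difference in enthalpy between the transition state and the starting molecules, which is the heat taken up on reaching the saddle point at constant pressure. Next comes a barrier of 21.2 kcal/mol in enthalpy above the separated molecules at ωB97M-V/def2-TZVP//B3LYP-D3(BJ)/def2-SVP in the gas phase. The free energy then stands as a barrier of 34.5 kcal/mol in free energy (harmonic, 1 atm) above the separated molecules at ωB97M-V/def2-TZVP//B3LYP-D3(BJ)/def2-SVP in the gas phase. Going from electronic energy to free energy (harmonic, 1 atm) at B3LYP-D3(BJ)/def2-SVP in the gas phase raises the barrier, counted from the separated molecules, by 13.8 kcal/mol. Treating the low modes after Grimme yields a barrier of 35.8 kcal/mol in free energy (low modes after Grimme, 1 atm) above the separated molecules at ωB97M-V/def2-TZVP//B3LYP-D3(BJ)/def2-SVP in the gas phase. A change of standard state yields a barrier of 32.6 kcal/mol in free energy (harmonic, 1 M) above the separated molecules at ωB97M-V/def2-TZVP//B3LYP-D3(BJ)/def2-SVP in the gas phase. With both treatments in place we have a barrier of 33.9 kcal/mol in free energy (low modes after Grimme, 1 M) above the separated molecules at ωB97M-V/def2-TZVP//B3LYP-D3(BJ)/def2-SVP in the gas phase.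

So far the count began at the separated molecules. The two partners can also form a complex, and the count can begin there. From that zero the path shows a barrier of 26.0 kcal/mol in electronic energy above the complex of the two partners at ωB97M-V/def2-TZVP//B3LYP-D3(BJ)/def2-SVP in the gas phase. The same zero carries a barrier of 28.6 kcal/mol in free energy (harmonic, 1 atm) above the complex of the two partners at ωB97M-V/def2-TZVP//B3LYP-D3(BJ)/def2-SVP in the gas phase.

Now for where the step leads. The path ends with a -48.0 kcal/mol reaction energy in electronic energy between the minima at the two ends of the path at ωB97M-V/def2-TZVP//B3LYP-D3(BJ)/def2-SVP in the gas phase. Beside it stands a -57.9 kcal/mol reaction energy in electronic energy between the minima at the two ends of the path at B3LYP-D3(BJ)/def2-SVP in the gas phase. The separated molecules show a -53.5 kcal/mol reaction energy in electronic energy between the separate, relaxed molecules of the two sides at ωB97M-V/def2-TZVP//B3LYP-D3(BJ)/def2-SVP in the gas phase. The blind forecast of -36.0 kcal/mol for the reaction energy in electronic energy between the separate, relaxed molecules of the two sides at ωB97M-V/def2-TZVP//B3LYP-D3(BJ)/def2-SVP in the gas phase lies 17.5 kcal/mol over the calculated value.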